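Shown `C[N-:8][N+:5]#[C:1]c1ccc(F)cc1.C1CC1[C:2]#[CH:6]>>C[n:8]1[n:5][c:1](-c2ccc(F)cc2)[cH:6][c:2]1C1CC1`, the forecaster thought at once of a reactive, high-energy dipole on its way to a heterocycle. As drawn, from left to right, this step is a 1,3-dipolar cycloaddition of a nitrile imine to an alkyne. Partner A is `C[N-:8][N+:5]#[C:1]c1ccc(F)cc1`, which bears C1, N5 and N8, and partner B is `[CH:6]#[C:2]C1CC1`, which bears C2 and C6. In partner A, N5 stands between C1 and N8, C1 carries the fluorophenyl ring and N8 carries the methyl group. In partner B, C2 carries the cyclopropyl ring and C6 carries a hydrogen. Two bonds form, C1-C6 and N8-C2, and the product is a five-membered ring in which the methyl-bearing N8 sits beside the cyclopropyl-bearing C2.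

The forecaster reasoned toward a barrier, two lengths and the look of the saddle point. The forecaster concluded that the step should release a great deal of energy. It reasoned that the saddle point should therefore come early along the path. The forecaster expected both forming bonds to be still long there, relative to their final lengths. The bare terminus C6 should meet C1 with ease. It judged that N8 would have the harder approach to the ring-bearing C2. A larger orbital coefficient at C1 was thought to help that end as well. The forecaster concluded that C1-C6 should be the shorter of the two forming bonds at the saddle point. The forecaster expected the barrier to pay for bending the dipole and the alkyne.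

Now the calculation. The path runs in one stage, through a saddle point with a single imaginary frequency of 329i cm-1. The optimised structure there has a C1-C6 distance of 2.32 Å at the transition state. The forecast of 2.22 Å for C1-C6 is 0.10 Å shorter than the calculated value and counts as a hit. The partner bond in the new ring stands at an N8-C2 distance of 2.54 Å. The forecast of 2.52 Å for N8-C2 is 0.02 Å shorter than the calculated value and counts as a hit. In the motion across the saddle point, of the stretching of the two forming bonds in the imaginary mode, C1-C6 makes up 68%. The finished ring has a C1-C6 distance of 1.42 Å at the product end of the path and an N8-C2 distance of 1.37 Å.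

Distances alone leave open how far the bonding has come, and that question needs a definition. By bond order is meant the Wiberg bond order in the IAO basis, by charge the IAO charge, at B3LYP-D3(BJ)/def2-SVP. The saddle point carries a bond order of 0.22 for C1-C6 at the transition state and a bond order of 0.15 for N8-C2. The bonds inside the partners stand at a bond order of 1.47 for N5-N8, a bond order of 2.05 for C1-N5 and a bond order of 2.63 for C6-C2. C1-C6 has covered 17% of the way to its product bond order, and N8-C2 has covered 12% of the way to its product bond order. The two forming bonds have made 15% of their change in bond order on average. The blind forecast that the transition state would be early holds: the saddle point is early. Across the gap between the two molecules, partner A has given up 0.04 e of charge at the transition state, and partner B has taken up 0.04 e of charge at the transition state.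

The remaining question is energy. Unless something else is named, an energy here is an electronic energy at ωB97M-V/def2-TZVP on geometries from B3LYP-D3(BJ)/def2-SVP in the gas phase and a barrier is counted from the complex of the two partners. Overall, the step has a reaction energy that comes to -108.8 kcal/mol in electronic energy between the minima at the two ends of the path at ωB97M-V/def2-TZVP//B3LYP-D3(BJ)/def2-SVP in the gas phase. For the climb to the saddle point, on the geometries optimised at B3LYP-D3(BJ)/def2-SVP, the saddle point's and those of the minima on both sides, the barrier in electronic energy above the complex of the two partners in the gas phase comes to 13.2 kcal/mol at B3LYP-D3(BJ)/def2-SVP, 12.6 kcal/mol at B3LYP-D3(BJ)/6-31G(d), 15.3 kcal/mol at M06-2X/def2-TZVP, 16.3 kcal/mol at ωB97X-D/6-311+G(d,p) and 15.0 kcal/mol at ωB97M-V/def2-TZVP. The blind forecast of 10.0 kcal/mol for the barrier in electronic energy above the complex of the two partners at ωB97M-V/def2-TZVP//B3LYP-D3(BJ)/def2-SVP in the gas phase lies 5.0 kcal/mol under the calculated value.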